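`[CH2:3]=[O+:8][O-:9].C1CC1[CH:1]=[CH2:6]>>C1CC1[C@H:1]1[O:9][O:8][CH2:3][CH2:6]1`

`[CH2:3]=[O+:8][O-:9].N#Cc1cccc([CH:1]=[CH2:6])c1>>N#Cc1cccc([C@@H:1]2[O:9][O:8][CH2:3][CH2:6]2)c1`

The pair shown is made of two reactions of a single class: from left to right as drawn, a 1,3-dipolar cycloaddition of a carbonyl oxide to an alkene each time.

The single change between the two structures is the group on C1: the cyclopropyl member carries a cyclopropyl group there, the 3-cyanophenyl member a 3-cyanophenyl group. On the left-hand side of each reaction stand two molecules. One is the carbonyl oxide, a chain of C3, O8 and O9 with a formal positive charge on O8 and a formal negative charge on O9. The other is the alkene, whose double bond joins C1 to the methylene carbon C6. On the right-hand side stands one molecule, a five-membered ring that runs through C1, O9, O8, C3 and C6 and carries no formal charge. Two bonds are new on this side: C3-C6 forms, and O9-C1 forms. C3-O8 drops to a single bond, and C6-C1 drops to a single bond. The changed group stands directly on C1, an atom whose bonds change, on both sides: on the alkene at the left, on the ring at the right. In the cyclopropyl member a carbon of the three-membered ring is bonded to C1. In the 3-cyanophenyl member a carbon of the benzene ring is bonded to C1, and the cyano group stands further off, at the meta position of that ring.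

Right-hand side less left-hand side, taken between the separate, relaxed molecules of the two sides: that is either member's reaction energy; neither the kind of energy nor the level changes: each number is an electronic reaction energy at B3LYP-D3(BJ)/def2-SVP; the same structures, those optimised in the gas phase, are used in both media; a difference of 1.0 kcal/mol or less is too close to call; above that, the lower reaction energy is the more negative or less positive one. In the gas phase, -69.2 kcal/mol is computed as the reaction energy of the cyclopropyl member, -66.1 kcal/mol as that of the 3-cyanophenyl member: a difference of 3.1 kcal/mol, and the cyclopropyl member lies lower. For the reaction energy in a conductor-like polarizable continuum model of acetonitrile the calculation returns -64.1 kcal/mol for the cyclopropyl member and -61.4 kcal/mol for the 3-cyanophenyl member: a difference of 2.7 kcal/mol, and the cyclopropyl member lies lower. On paper, the 3-cyanophenyl member's reaction forwards and the cyclopropyl member's backwards add up to an exchange, whose energy is the 3-cyanophenyl member's reaction energy less the cyclopropyl member's. Between the gas phase and the conductor-like model of acetonitrile the shifts in reaction energy are +5.1 kcal/mol for the cyclopropyl member, +4.7 kcal/mol for the 3-cyanophenyl member; with its sign, the difference is +3.1 kcal/mol before and +2.7 kcal/mol after the change, 0.4 kcal/mol apart. Within the class (196 counted pairs from 175 reactions), a pair's difference changes by a median of 0.6 kcal/mol, against 4.6 kcal/mol for a reaction energy alone, both as sizes; in eight pairs out of ten the change is 1.1 kcal/mol or less; of 136 pairs with a lower member in the gas phase, that member is still the lower in the conductor-like model of acetonitrile in 127, the other one in none, and the call is too close in 9; that count includes this pair. For one more pair from the class, take the difference as it stands in the gas phase and use that value in the conductor-like model of acetonitrile: eight pairs out of ten stay within 1.1 kcal/mol; the ranking is kept in 127 of 136 ranked pairs; single reaction energies are shifted at least twice as much, 4.6 kcal/mol against 0.6 kcal/mol in the median; the accuracy of the continuum model is not what these counts test. Carried over unchanged, this pair's difference would be off by 0.4 kcal/mol, within the 1.1 kcal/mol allowed; in the gas phase as in the conductor-like model of acetonitrile, the lower reaction energy belongs to the cyclopropyl member.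

How often such an estimate holds was counted on some computed cases of the class; for further cases it may hold less often.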